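A forecaster working blind has the drawn structures, the bonds that change, the level and the medium to go on, and no number of the calculation. How high the saddle point lies and how it looks stand nowhere in the drawing. The step as drawn is `O=[C:5]1[CH2:3][C@@:7](c2cc(F)cc(F)c2)(C(F)(F)F)[O:1]1>>O=[C:5]=[O:1].Fc1cc(F)cc([C:7](C(F)(F)F)=[CH2:3])c1`. As drawn, from left to right, this step is a loss of carbon dioxide from a beta-lactone ([2+2] cycloreversion to an alkene). The reactant holds a four-membered ring of O1, C5, C3 and C7. O1 is bonded to C5 and to C7, and C3 is bonded to C5 and to C7. C5 also carries the carbonyl oxygen outside the ring. C3 is a methylene carbon with two hydrogens. C7 has no hydrogen: it bears the ring atoms O1 and C3, a trifluoromethyl group and an aryl ring with two fluorine atoms, both meta to C7. On the right, C5 and O1 leave with the carbonyl oxygen as carbon dioxide, and C3 and C7 stay in the alkene, where C3 is the methylene end and C7 keeps the aryl ring and the trifluoromethyl group. Two bonds break, C3-C5 and C7-O1. No bond forms between atoms that were apart. C3-C7 rises to a double bond, and O1-C5 rises to a double bond.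

From these structures the forecaster reasoned that the groups on C7 would govern the two stretching bonds. It expected the aryl ring to delocalize the positive charge developing as C7-O1 stretches. O1 should carry the complementary negative charge. The trifluoromethyl group should pull against cationic character at C7 and should blunt the aryl help. The forecaster argued that C5 would have to rehybridize and that two strong bonds would be partly gone at the saddle point. The forecaster judged that these costs would fix the height of the barrier, and it attached a figure to that height. The forecaster pictured C7-O1 as the longer bond at the saddle point, with C3-C5 stretched less far, and it assigned a length to each. Both bonds should be partway broken, and neither fragment should be complete yet. The forecaster concluded that the transition state would lie in the central region of the path.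

Start with the carbon-carbon bond of the ring. The computed path runs from a C3-C5 distance of 1.53 Å at the reactant end of the path to a C3-C5 distance of 1.74 Å at the transition state. The forecast of 1.95 Å for C3-C5 is 0.21 Å longer than the calculated value. The carbon-oxygen bond of the ring comes next, and the calculation has a C7-O1 distance of 1.45 Å at the reactant end of the path and then a C7-O1 distance of 2.21 Å at the transition state. On this bond, the forecast of 2.15 Å for C7-O1 is 0.06 Å shorter than the calculated value and counts as a hit.

Distances alone leave open how far each bond has come. Bond orders are Wiberg bond orders in the IAO basis and charges are IAO charges, at B3LYP-D3(BJ)/def2-SVP. The bond order of C3-C5 at the transition state, 0.60, is larger than that of C7-O1, 0.17. The ring's other two bonds show a bond order of 1.22 for C3-C7 at the transition state and a bond order of 1.48 for O1-C5. Measured from end to end of the path, C3-C5 stands at 37% of its change in bond order, and C7-O1 stands at 81% of its change in bond order. The two breaking bonds have made 59% of their change in bond order on average, with a synchronicity of 0.62 at the transition state. The path runs in one stage. For the position of the saddle point on that path, the blind forecast that the transition state would be central holds: this is a central transition state.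

Only the energies remain. The level is B3LYP-D3(BJ)/def2-TZVP//B3LYP-D3(BJ)/def2-SVP in the gas phase and the energies are given in free energy (harmonic, 1 atm), unless something else is named; a barrier is counted from the reactant at its lowest located minimum. The overall balance of the step is a reaction energy of -30.2 kcal/mol in free energy (harmonic, 1 atm) between the separate, relaxed molecules of the two sides at B3LYP-D3(BJ)/def2-TZVP//B3LYP-D3(BJ)/def2-SVP in the gas phase. The step itself has a barrier in free energy (harmonic, 1 atm) above the reactant at its lowest located minimum at B3LYP-D3(BJ)/def2-TZVP//B3LYP-D3(BJ)/def2-SVP in the gas phase that comes to 33.7 kcal/mol. The blind forecast of 34.0 kcal/mol for the barrier in free energy (harmonic, 1 atm) above the reactant at its lowest located minimum at B3LYP-D3(BJ)/def2-TZVP//B3LYP-D3(BJ)/def2-SVP in the gas phase lies 0.3 kcal/mol over the calculated value and counts as a hit. For steps of this kind the more reliable ωB97M-V/def2-TZVP puts the barrier about 10 kcal/mol higher than B3LYP-D3(BJ)/def2-TZVP does. For steps of this kind ωB97M-V/def2-TZVP puts the reaction energy about 7 kcal/mol higher than B3LYP-D3(BJ)/def2-TZVP does, which would make it about -23 kcal/mol in free energy for this step.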